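Question: how high is the barrier for loss of dinitrogen from `Fc1c(F)c(F)c([C@@H:4]2[CH:6]=[CH:5][CH2:1][N:3]=[N:9]2)c(F)c1F`, and what value does it take for each way of counting it?

The six-membered ring holds C4, C6, C5, C1, N3 and N9. C4 carries the pentafluorophenyl group and one hydrogen, and it is joined to N9 and C6. C1 is a methylene end joined to N3 and C5. The azo unit N3-N9 therefore has a carbon on each side, and C6-C5 is the ring's carbon-carbon double bond. C4-N9 and C1-N3 break, C6-C5 drops to a single bond, and C4-C6 and C5-C1 rise to double bonds.

As drawn, from left to right, this step is a retro-Diels-Alder loss of dinitrogen from a 3,6-dihydropyridazine to a diene.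

The forecaster reasoned that both breaking bonds were weakened by the azo group beside them. It expected a barrier held down by that weakness. The forecaster judged that the new nitrogen triple bond would make the reaction strongly downhill. The conjugated diene should add to that.

Energies are given in electronic energy at ωB97M-V/def2-TZVP//B3LYP-D3(BJ)/def2-SVP in the gas phase, unless something else is named, and a barrier is counted from the reactant at its lowest located minimum.

The calculation gives a barrier of 14.3 kcal/mol in electronic energy above the reactant at its lowest located minimum at ωB97M-V/def2-TZVP//B3LYP-D3(BJ)/def2-SVP in the gas phase. The blind forecast of 24.0 kcal/mol for the barrier in electronic energy above the reactant at its lowest located minimum at ωB97M-V/def2-TZVP//B3LYP-D3(BJ)/def2-SVP in the gas phase lies 9.7 kcal/mol over the calculated value.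

For the overall step, the computed result is a -40.1 kcal/mol reaction energy in electronic energy between the separate, relaxed molecules of the two sides at ωB97M-V/def2-TZVP//B3LYP-D3(BJ)/def2-SVP in the gas phase. The blind forecast of -45.0 kcal/mol for the reaction energy in electronic energy between the separate, relaxed molecules of the two sides at ωB97M-V/def2-TZVP//B3LYP-D3(BJ)/def2-SVP in the gas phase lies 4.9 kcal/mol under the calculated value.

Now the kinds of energy, starting from that electronic barrier. Zero-point energy enters next, with a barrier of 12.4 kcal/mol in electronic energy with zero-point energy above the reactant at its lowest located minimum at ωB97M-V/def2-TZVP//B3LYP-D3(BJ)/def2-SVP in the gas phase. Enthalpy brings a barrier of 12.5 kcal/mol in enthalpy above the reactant at its lowest located minimum at ωB97M-V/def2-TZVP//B3LYP-D3(BJ)/def2-SVP in the gas phase. As a free energy, the step has a barrier of 12.6 kcal/mol in free energy (harmonic, 1 atm) above the reactant at its lowest located minimum at ωB97M-V/def2-TZVP//B3LYP-D3(BJ)/def2-SVP in the gas phase. With the other treatment of the low modes, the step has a barrier of 12.6 kcal/mol in free energy (low modes after Grimme, 1 atm) above the reactant at its lowest located minimum at ωB97M-V/def2-TZVP//B3LYP-D3(BJ)/def2-SVP in the gas phase. Going from electronic energy to free energy (low modes after Grimme, 1 atm) at B3LYP-D3(BJ)/def2-SVP in the gas phase lowers the barrier, counted from the reactant at its lowest located minimum, by 1.8 kcal/mol.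

The standard state of a free energy names the reference pressure or concentration at which each species is taken to stand, for a dissolved species a fixed molar concentration. On the molar footing the calculation has a barrier of 12.6 kcal/mol in free energy (harmonic, 1 M) above the reactant at its lowest located minimum at ωB97M-V/def2-TZVP//B3LYP-D3(BJ)/def2-SVP in the gas phase, and also a barrier of 12.6 kcal/mol in free energy (low modes after Grimme, 1 M) above the reactant at its lowest located minimum at ωB97M-V/def2-TZVP//B3LYP-D3(BJ)/def2-SVP in the gas phase.

The last question is the starting point of the count. Taken from the end of the path itself, the electronic figure is a barrier of 14.3 kcal/mol in electronic energy above the minimum at the reactant end of the path at ωB97M-V/def2-TZVP//B3LYP-D3(BJ)/def2-SVP in the gas phase.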